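On seeing `c1c(C(F)(F)F)cc(cc1C(F)(F)F)COC[C@](c1ccccc1)(C)[NH2+:9][C@@:10](Oc1ccccc1)([O-:11])OC(C)(C)C.[O:2]=[c:6]1[nH:5]cccc1>>C(C)(O[C@:10]([OH:11])([NH:9][C@@](c1ccccc1)(C)COCc1cc(C(F)(F)F)cc(c1)C(F)(F)F)Oc1ccccc1)(C)C.[n:5]1[c:6]([OH:2])cccc1`, the forecaster judged the charge separation in the substrate very unfavourable in the gas phase.

What happens here is a proton relay via 2-pyridone that turns a zwitterionic tetrahedral adduct into the neutral form.

C10 carries the tert-butoxy group, the phenoxy group, the oxygen O11 and the nitrogen N9. N9 bears a positive formal charge and O11 a negative one. N5-H5 and N9-H9 break, and O11-H5 and H9-O2 form. The pyridone gives up H5 and takes up H9, while the substrate takes up H5 at O11 and gives up H9 from N9.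

How high should the barrier be? The forecaster reasoned that collapsing this charge separation would release a large amount of energy. That release should exceed the supposed cost of forming what the forecaster mistook for the less favourable tautomer of the shuttle (in the gas phase the free hydroxypyridine is slightly more stable than the pyridone). It pictured the two partners lying tightly together with both protons partly activated. It concluded that the barrier should be low.

How far should each proton have moved at the transition state? The forecaster judged O11 the strongest base present. It expected O11 to pull H5 strongly and N5-H5 to be clearly stretched at the saddle point. The forecaster thought the ammonium at N9 quite acidic but hindered by its quaternary carbon substituent. It reasoned that O2 would become a good acceptor only once the ring had lost H5. It therefore expected N9-H9 to be only moderately lengthened.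

What does the calculation say about the energy?

The energies and coordinates were produced by OrbMol v2, which is a neural network potential.

Gas-phase electronic energy is meant, measured from the minimum at the start of the path; at the start of the path the molecules form one complex.

For the step as a whole, the computation returns a reaction energy of -3.8 kcal/mol between the path's two minima, the products staying together as one complex. The climb to the saddle point comes out as a barrier of 5.5 kcal/mol. The blind forecast of 3.0 kcal/mol for the barrier came out 2.5 kcal/mol too low. The barrier counts from one arrangement and conformer of the partners, and a lower one is not ruled out.

What of the two bonds that form? O11-H5 at the saddle, 1.15 Å, is shorter than H9-O2, 1.40 Å. The product has O11-H5 measuring 1.00 Å at the path's end and H9-O2 measuring 0.99 Å at the end of the path.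

The bond orders are of Wiberg's kind, from GFN2-xTB. The same two bonds appear with O11-H5 with a bond order of 0.51 at the transition state and H9-O2 with a bond order of 0.26. Beside them the carbon-oxygen bonds appear with C10-O11 with a bond order of 1.12 and O2-C6 with a bond order of 1.37.

And the two bonds that break? They appear with N9-H9 with a bond order of 0.61 and N5-H5 with a bond order of 0.35.

Each also has a length to compare. Take N9 and its proton: the reactant has N9-H9 at 1.05 Å at the path's start, and the optimised saddle point has an N9-H9 length of 1.15 Å at the transition state. The guess of 1.15 Å for N9-H9 came out right to the printed digit.

On the pyridone, the reactant has N5-H5 of length 1.05 Å at the path's start, and the saddle point has N5-H5 of length 1.35 Å in the transition state. The forecast of 1.32 Å for N5-H5 turned out 0.03 Å too short. The potential mimics ωB97M-V/def2-TZVPD. The energy of the saddle point was lowered by three tenths of a kcal/mol, a correction fitted to DFT on related steps. Zero-point energy is left out of the electronic energies, while a hydrogen moves in this step.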